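`C/[N:3]=[CH:8]/C.C=[N:6][CH2:9]C`

One imine carries a methyl group on N3 and a methyl group on C8, and C8 also bears one hydrogen. The other imine carries a methylene end on N6 and, on the same nitrogen, an ethyl group attached through C9. Each nitrogen stands in a double bond, N3 to C8 and N6 to its methylene carbon.

The step as drawn is `C/[N:3]=[CH:8]/C.C=[N:6][CH2:9]C>>C=[N:6][C@@H:8](C)[N:3](C)[CH2:9]C`. Here N6-C8 forms, C9-N3 forms, C9-N6 breaks, and C8-N3 drops to a single bond. The ethyl group passes from N6 to N3. The reacting atoms N3, C8, N6 and C9 form a ring of four atoms at the transition state.

From these structures, the forecaster reasoned that N3 would attack C9 while N6 would attack C8. It argued that a displacement at saturated C9 inside so small a ring should take place from the side. The forecaster reasoned that this constraint would weigh on the barrier, and that the loss of the double bond between C8 and N3 would add to it.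

The forecaster judged the attack of N6 on C8 to be the easier motion, and it expected the displacement at C9 to be the hard part. The forecaster expected N6-C8 to form before C9-N3. It expected a path in two stages. It expected a central transition state because the ethyl transfer should be only partly advanced when the energy peaks.

Now for the calculation. Unless something else is named, an energy here is an electronic energy at B3LYP-D3(BJ)/def2-SVP in the gas phase, and a barrier is counted from the complex of the two partners. By bond order is meant the Wiberg bond order in the IAO basis.

Where do N6 and C8 stand inside the stretch of changing bonds? At 25% of the stretch of the path in which the bonds change the electronic energy at B3LYP-D3(BJ)/def2-SVP in the gas phase is 36.3 kcal/mol above the complex of the two partners, with N6-C8 at 1.75 Å (bond order 0.52), C9-N3 at 2.70 Å (0.01), C9-N6 at 1.48 Å (0.97).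

Where does the transition state lie? The transition state lies at 67% of the stretch of the path in which the bonds change. The blind forecast that the transition state would be central does not hold: judged by how far the bond changes have come at the transition state, 62% on average (under 40% early, over 60% late), the transition state is late; the per cent of the stretch says where it lies on the way, which is another measure.

How high is the barrier on this path? The calculation gives a barrier of 77.8 kcal/mol in electronic energy above the complex of the two partners at ωB97M-V/def2-TZVP//B3LYP-D3(BJ)/def2-SVP in the gas phase. The path itself has a barrier of 71.6 kcal/mol in electronic energy above the complex of the two partners at B3LYP-D3(BJ)/def2-SVP in the gas phase. The blind forecast of 45.0 kcal/mol for the barrier in electronic energy above the complex of the two partners at B3LYP-D3(BJ)/def2-SVP in the gas phase lies 26.6 kcal/mol under the calculated value.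

Do N6-C8 and C9-N3 change together or one after the other? The blind forecast that N6-C8 would change before C9-N3 along the path holds: along the path C9-N3 lags behind N6-C8. N6-C8 is half changed at 24% of the stretch of the path in which the bonds change, and C9-N3 is half changed at 73% of that stretch. Turning to the breaking bond, along the path C9-N6 lags behind N6-C8. C9-N6 is half changed at 65% of the stretch of the path in which the bonds change.

Regarding the shape of the path, the blind forecast that the path would run in two stages does not hold: the path has a single stage.

What do C9 and N3 show at the last point of the stretch? At 100% of the stretch of the path in which the bonds change the electronic energy at B3LYP-D3(BJ)/def2-SVP in the gas phase is 27.6 kcal/mol above the complex of the two partners, with N6-C8 at 1.45 Å (bond order 0.99), C9-N3 at 1.79 Å (0.88), C9-N6 at 2.39 Å (0.04). The point at 100% of that stretch is not the path's end: its energy stands 36.4 kcal/mol above the minimum at the product end of the path. The step as a whole has a -8.8 kcal/mol reaction energy in electronic energy between the minima at the two ends of the path at B3LYP-D3(BJ)/def2-SVP in the gas phase.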